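`COC(=O)c1ccc([S@:9](=O)[O:3][CH2:2][C:7]#[C:4]C)cc1`

Notes to self, starting with the groups around the reacting atoms. S9 carries a benzene ring with a methyl ester group para to it, a doubly bonded oxygen, and O3. O3 links S9 to the methylene carbon C2. C2 is attached to C7, one end of the triple bond C4-C7, and the other end, C4, bears a methyl group. As drawn: `COC(=O)c1ccc([S@:9](=O)[O:3][CH2:2][C:7]#[C:4]C)cc1>>COC(=O)c1ccc([S:9](=O)([C:4](C)=[C:7]=[CH2:2])=[O:3])cc1`. The step drawn here, read from left to right, is a [2,3] rearrangement of a propargyl sulfinate to an allenyl sulfone.

The reactant is an ester of a sulfinic acid: the carbon chain is tied to sulfur only through O3, and S9 is drawn as a stereocentre. C2-O3 breaks, which frees the methylene end of the chain from oxygen. C4-S9 forms, which joins the methyl-bearing alkyne carbon directly to sulfur. O3-S9 rises to a double bond. Along the chain, C7-C2 rises to a double bond, while C4-C7, triple in the reactant, ends up as a double bond. At the saddle point S9, O3, C2, C7 and C4 make up a ring of five atoms. New in the product are a sulfone centre, where S9 bears two doubly bonded oxygens and is no stereocentre, and an allene with C7 as its middle carbon, C4 bearing sulfur and the methyl group, and C2 as a methylene end.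

On geometries from B3LYP-D3(BJ)/def2-SVP throughout: electronic energies in the gas phase, with barriers from the reactant at its lowest located minimum. This step's barrier reads 33.6 kcal/mol at B3LYP-D3(BJ)/def2-SVP and 27.3 kcal/mol at B3LYP-D3(BJ)/def2-TZVP, a move by -6.3 kcal/mol. The class's own record, 85 steps computed alike: a median move of -6.2 kcal/mol, eight of ten from -7.2 kcal/mol to -5.6 kcal/mol: this step lies inside that span. For a next step computed alike expect the barrier at B3LYP-D3(BJ)/def2-TZVP within 1.0 kcal/mol of its barrier at B3LYP-D3(BJ)/def2-SVP plus the class's median: among the steps counted the allowance covered eight of ten or more. The bare distance between this step's two barriers is 6.3 kcal/mol; with the median added the sum reads 27.4 kcal/mol and misses by 0.1 kcal/mol: within the allowance. This step does not belong to the 85 steps counted.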